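Two bonds have to break and one has to form. In `C=[CH:2][CH:3](/[C:1](C)=[CH:8]\[NH2:4])[NH2:10]` the N4-H4 bond breaks and the C3-C2 bond breaks, while the C2-H4 bond forms. C2 is the inner carbon of the vinyl group, C3 is the carbon that carries both that vinyl group and the amino nitrogen N10, and H4 sits on the other amino nitrogen, N4.

What is left when these changes are done? The vinyl group leaves with H4 as `C=C`. The remainder is `[H]/[N:4]=[CH:8]/[C:1](C)=[CH:3]\[NH2:10]`. In it C8-N4 rises to a double bond, C8-C1 drops to a single bond, and C1-C3 rises to a double bond.

How are the reacting atoms arranged at the saddle point? H4, N4, C8, C1, C3 and C2 form a ring of six atoms there. N10 is bonded to C3 and stands outside that ring.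

Where do the structures come from? The saddle point and the minima on both sides of it were optimised at B3LYP-D3(BJ)/def2-SVP in the gas phase. Every other level named below is a single point on those optimised structures.

What is meant by an energy in what comes next? The convention is this: unless something else is named, an energy here is an electronic energy at B3LYP-D3(BJ)/def2-SVP in the gas phase, and a barrier is counted from the minimum at the reactant end of the path.

What does the dispersion term do to the height of the saddle point? According to the calculation, at B3LYP-D3(BJ)/def2-SVP, in electronic energy, the D3(BJ) dispersion term moves the barrier, counted from the minimum at the reactant end of the path, by 0.5 kcal/mol, which counts as about the same.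

What does leaving the geometry's own level do to that height? For the one single point, in electronic energy in the gas phase, the change from B3LYP-D3(BJ)/def2-SVP to M06-2X/def2-TZVP//B3LYP-D3(BJ)/def2-SVP raises the barrier, counted from the minimum at the reactant end of the path, by 8.4 kcal/mol.

And for the other? Here in electronic energy in the gas phase, the change from B3LYP-D3(BJ)/def2-SVP to ωB97M-V/def2-TZVP//B3LYP-D3(BJ)/def2-SVP raises the barrier, counted from the minimum at the reactant end of the path, by 8.9 kcal/mol.

How high, then, is the barrier itself at each of the levels? On the computed surface, with the saddle point and the minima on both sides kept as optimised at B3LYP-D3(BJ)/def2-SVP, the barrier in electronic energy above the minimum at the reactant end of the path in the gas phase comes to 49.5 kcal/mol at B3LYP-D3(BJ)/def2-SVP, 50.1 kcal/mol at B3LYP/def2-SVP, 57.9 kcal/mol at M06-2X/def2-TZVP and 58.4 kcal/mol at ωB97M-V/def2-TZVP.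

How do the two ends of the path stand to each other? The geometry's own level yields a reaction energy of 2.0 kcal/mol in electronic energy between the minima at the two ends of the path at B3LYP-D3(BJ)/def2-SVP in the gas phase. Leaving out the dispersion term leads to a reaction energy of -0.3 kcal/mol in electronic energy between the minima at the two ends of the path at B3LYP/def2-SVP//B3LYP-D3(BJ)/def2-SVP in the gas phase. The next single point has a reaction energy of 7.6 kcal/mol in electronic energy between the minima at the two ends of the path at M06-2X/def2-TZVP//B3LYP-D3(BJ)/def2-SVP in the gas phase. The remaining one comes with a reaction energy of 7.1 kcal/mol in electronic energy between the minima at the two ends of the path at ωB97M-V/def2-TZVP//B3LYP-D3(BJ)/def2-SVP in the gas phase.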